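Student: Here is the step, `C1CC[CH:4]=[N+:2]([O-:1])C1.CO[C:8]#[C:3]C>>CO[C:8]1=[C:3](C)[C@H:4]2CCCC[N:2]2[O:1]1`: which atoms react, and what stands on each side of the arrow?

Tutor: Read the groups at the reacting atoms from the drawing. C8 bears a methoxy group and C3 a methyl group, and a triple bond joins these two carbons. C4 bears one hydrogen and a ring methylene, and N2, doubly bonded to C4, bears O1 and a second ring methylene. As drawn, from left to right, this step is a 1,3-dipolar cycloaddition of a nitrone to an alkyne. On the left stand two molecules. `[O-:1][N+:2]1=[CH:4]CCCC1` is the nitrone, a six-membered ring of five carbons and N2, with a positive formal charge on N2 and a negative one on O1. `C[C:3]#[C:8]OC` is the alkyne, an open chain. On the right stands one molecule, `CO[C:8]1=[C:3](C)[C@H:4]2CCCC[N:2]2[O:1]1`, with no formal charges. Two bonds form: C4-C3 and O1-C8. No pair of bonded atoms on the left comes apart on the right. The C4-N2 bond drops to a single bond, and C3-C8 is a double bond on this side. O1, N2, C4, C3 and C8 make up a new five-membered ring, which shares C4-N2 with the six-membered ring. C4 is a stereocentre on the right, drawn as one configuration.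

Both levels are run on one set of geometries, from B3LYP-D3(BJ)/def2-SVP; by reaction energy is meant the difference between the separate, relaxed molecules of the two sides; electronic energies in the gas phase are used throughout. This step's reaction energy is -56.0 kcal/mol at B3LYP-D3(BJ)/def2-SVP and -47.8 kcal/mol at B3LYP-D3(BJ)/def2-TZVP: a shift of +8.2 kcal/mol. Over 416 counted steps of this class, the shift has its median at +7.6 kcal/mol; +6.4 kcal/mol to +8.9 kcal/mol holds eight of ten; this step, one of those counted, lies inside that span. For a further step of this class, the estimate of the reaction energy at B3LYP-D3(BJ)/def2-TZVP is the value at B3LYP-D3(BJ)/def2-SVP plus 7.6 kcal/mol, usually to within 1.3 kcal/mol (how far the span above reaches from its median); it is the shift's spread that the margin measures: how near either level comes to the true value is another matter. For this step the rule yields -56.0 kcal/mol plus 7.6 kcal/mol, that is -48.4 kcal/mol, where B3LYP-D3(BJ)/def2-TZVP gives -47.8 kcal/mol, 0.6 kcal/mol away, inside the margin.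

How often such an estimate holds was counted on some computed cases of the class; for further cases it may hold less often.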